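Start with the groups at the reacting atoms, as drawn in `C[C:1](=[C:6](C)C)/[C:8](N)=[N:3]/N>>C[C:1]1=[C:8](N)[N:3](N)[C:6]1(C)C`: C1 carries one methyl group, C6 carries two, C8 carries an amino group and N3 carries a second amino group. This step is classed by the bonds that change in it: a carbon-nitrogen bond forms, a carbon-carbon single bond becomes a double bond, a carbon-carbon double bond becomes a single bond and a carbon-nitrogen double bond becomes a single bond; the other members are steps that start from one molecule, taken from a public data set and computed anew, that share this pattern. Membership goes by the changing bonds and by which of them share an atom, not by what else the molecule bears; the largest member has 9 non-hydrogen atoms. The reactant is one open-chain molecule with no ring. Its backbone runs C6, C1, C8, N3: a carbon-carbon double bond between C6 and C1, a single bond from C1 to C8, then a carbon-nitrogen double bond between C8 and N3. None of these four backbone atoms bears a hydrogen. The two ends of the backbone, C6 and N3, have no bond to each other in the reactant. In this step C6-N3 forms and joins those two ends. C1-C6 drops to a single bond. C8-C1 rises to a double bond. C8-N3 drops to a single bond. At the saddle point the reacting atoms form a ring of four atoms. What is new in the product is a four-membered ring, with C6 now a saturated ring carbon bound to N3, and N3 bound to three neighbours: C6, C8 and its amino nitrogen. The two barriers are taken from the minimum at the reactant end of the path; one level serves throughout, B3LYP-D3(BJ)/def2-SVP in the gas phase, for geometries and harmonic frequencies too; in this class one molecule passes through the saddle point. A barrier with zero-point energy is the electronic barrier plus the change in the energy that vibrations retain at absolute zero. For this step the calculation gives 37.2 kcal/mol in electronic energy and 35.6 kcal/mol with zero-point energy: its correction is -1.6 kcal/mol. 212 steps counted for the class: a median correction of -1.3 kcal/mol, four in five between -2.0 kcal/mol and -0.8 kcal/mol; this step's correction lies inside that range. Taking 1.3 kcal/mol off the electronic barrier of each of these steps gave the one with zero-point energy to within 0.7 kcal/mol in at least four cases in five: the margin to keep. The rule's answer for this step is 35.9 kcal/mol, the calculated barrier 35.6 kcal/mol; they part by 0.3 kcal/mol: inside the margin.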